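How far does the barrier of one reaction step differ from level to level when the structures stay the same?

The ring of reacting atoms at the saddle point has five atoms, and the labels of the reaction as drawn name them: `CC[C:1]#[N+:9][N-:8]C.CS[C:3]#[C:5]C>>CC[c:1]1[n:9][n:8](C)[c:5](C)[c:3]1SC`. C1, N9 and N8 belong to `CC[C:1]#[N+:9][N-:8]C`, and C3 and C5 belong to `C[C:5]#[C:3]SC`. As drawn, from left to right, this step is a 1,3-dipolar cycloaddition of a nitrile imine to an alkyne. On the nitrogen side, the ethyl group stands on C1, N9 carries the formal positive charge, and N8 carries the formal negative charge and a methyl group. On the other side, C3 bears the methylthio group and C5 a methyl group, with a triple bond between them. Two bonds form, C1-C3 and N8-C5, and they close the ring of the product `CC[c:1]1[n:9][n:8](C)[c:5](C)[c:3]1SC`. There, N8 keeps its methyl group, and C5, C3 and C1 keep their substituents.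

The saddle point and the minima on both sides were optimised at B3LYP-D3(BJ)/def2-SVP, and every other level is a single point on those geometries. The level is B3LYP-D3(BJ)/def2-SVP in the gas phase, the energies are given in electronic energy and a barrier is counted from the separated molecules, unless something else is named. Three questions are open. What does going to each of the other levels do to the barrier? What value does the barrier then take at each level? And what reaction energy does each level give?

The shifts come before the barriers, one level at a time. For the opening single point, in electronic energy in the gas phase, the change from B3LYP-D3(BJ)/def2-SVP to M06-2X/6-311+G(d,p)//B3LYP-D3(BJ)/def2-SVP raises the barrier, counted from the separated molecules, by 3.3 kcal/mol. Turning to the next, in electronic energy in the gas phase, the change from B3LYP-D3(BJ)/def2-SVP to ωB97M-V/def2-TZVP//B3LYP-D3(BJ)/def2-SVP raises the barrier, counted from the separated molecules, by 3.4 kcal/mol. The third single point completes the series: in electronic energy in the gas phase, the change from B3LYP-D3(BJ)/def2-SVP to ωB97X-D/def2-SVP//B3LYP-D3(BJ)/def2-SVP raises the barrier, counted from the separated molecules, by 3.3 kcal/mol.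

With the shifts in hand, how high is the barrier itself at each level? Level after level on the same structures (the saddle point and the minima on both sides, from B3LYP-D3(BJ)/def2-SVP), the barrier in electronic energy above the separated molecules in the gas phase reads 2.5 kcal/mol at B3LYP-D3(BJ)/def2-SVP, 5.8 kcal/mol at M06-2X/6-311+G(d,p), 5.9 kcal/mol at ωB97M-V/def2-TZVP and 5.8 kcal/mol at ωB97X-D/def2-SVP.

Now the reaction energies, in the same order of levels. The calculation finds a -111.6 kcal/mol reaction energy between the separate, relaxed molecules of the two sides, in electronic energy at B3LYP-D3(BJ)/def2-SVP in the gas phase. Next comes a -112.1 kcal/mol reaction energy between the separate, relaxed molecules of the two sides, in electronic energy at M06-2X/6-311+G(d,p)//B3LYP-D3(BJ)/def2-SVP in the gas phase. The series goes on with a -113.6 kcal/mol reaction energy between the separate, relaxed molecules of the two sides, in electronic energy at ωB97M-V/def2-TZVP//B3LYP-D3(BJ)/def2-SVP in the gas phase. It ends with a -120.7 kcal/mol reaction energy between the separate, relaxed molecules of the two sides, in electronic energy at ωB97X-D/def2-SVP//B3LYP-D3(BJ)/def2-SVP in the gas phase.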